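`F/[CH:2]=[CH:4]/[CH:6]=[CH2:1].O=C1C=CC(=O)[CH:3]=[C:8]1F`

Two carbon-carbon bonds have to be made: C1-C3 forms between the methylene end of the diene and the hydrogen-bearing alkene carbon of the quinone, and C2-C8 forms between the two carbons that each carry a fluorine. No bond is broken outright. Within the diene `F/[CH:2]=[CH:4]/[CH:6]=[CH2:1]`, C1-C6 drops to a single bond, C4-C2 drops to a single bond, and C6-C4 rises to a double bond. Within the fluorinated quinone `O=C1C=CC(=O)[CH:3]=[C:8]1F`, C3-C8 drops to a single bond. The product `O=C1C=CC(=O)[C@H:3]2[CH2:1][CH:6]=[CH:4][C@H:2](F)[C@@:8]12F` therefore contains a new cyclohexene ring joined to the old carbocycle along C3-C8, with stereocentres at C2, C3 and C8. At the saddle point the reacting atoms form a ring of six atoms, and the approach located is the exo one.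

The drawn structures tell which bonds change, but they carry no energy. How high does the saddle point lie above the two reactants? What does the step return once both new bonds are closed? How does each answer depend on the level at which the energy is evaluated? A convention comes before any value: barriers are counted from the separated molecules; unless something else is named they are given in electronic energy, in the gas phase, at B3LYP-D3(BJ)/def2-SVP. The saddle point and the minima on both sides were optimised at that level, and every other level is a single point on those structures.

The geometry's own level yields a barrier of 12.4 kcal/mol in electronic energy above the separated molecules at B3LYP-D3(BJ)/def2-SVP in the gas phase. For the whole step the same treatment leads to a reaction energy in electronic energy between the separate, relaxed molecules of the two sides at B3LYP-D3(BJ)/def2-SVP in the gas phase that comes to -40.4 kcal/mol.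

The next entry keeps the name of the method and exchanges the basis set, which leads to a barrier of 16.2 kcal/mol in electronic energy above the separated molecules at B3LYP-D3(BJ)/def2-TZVP//B3LYP-D3(BJ)/def2-SVP in the gas phase. As for the shift, going from B3LYP-D3(BJ)/def2-SVP to B3LYP-D3(BJ)/def2-TZVP//B3LYP-D3(BJ)/def2-SVP, in electronic energy in the gas phase, raises the barrier, counted from the separated molecules, by 3.8 kcal/mol. The accompanying value for the step is a reaction energy in electronic energy between the separate, relaxed molecules of the two sides at B3LYP-D3(BJ)/def2-TZVP//B3LYP-D3(BJ)/def2-SVP in the gas phase that comes to -32.5 kcal/mol.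

Another triple-zeta level follows, with a barrier of 13.4 kcal/mol in electronic energy above the separated molecules at PBE0-D3(BJ)/def2-TZVP//B3LYP-D3(BJ)/def2-SVP in the gas phase. Here going from B3LYP-D3(BJ)/def2-SVP to PBE0-D3(BJ)/def2-TZVP//B3LYP-D3(BJ)/def2-SVP, in electronic energy in the gas phase, moves the barrier, counted from the separated molecules, by 1.0 kcal/mol, which counts as about the same.

A level with a Pople basis set comes next and provides a barrier of 14.7 kcal/mol in electronic energy above the separated molecules at M06-2X/6-31G(d)//B3LYP-D3(BJ)/def2-SVP in the gas phase. Against the starting value, going from B3LYP-D3(BJ)/def2-SVP to M06-2X/6-31G(d)//B3LYP-D3(BJ)/def2-SVP, in electronic energy in the gas phase, raises the barrier, counted from the separated molecules, by 2.3 kcal/mol.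

Two range-separated levels remain. For one of them, going from B3LYP-D3(BJ)/def2-SVP to ωB97X-D/def2-SVP//B3LYP-D3(BJ)/def2-SVP, in electronic energy in the gas phase, raises the barrier, counted from the separated molecules, by 4.3 kcal/mol. For the other, going from B3LYP-D3(BJ)/def2-SVP to ωB97M-V/def2-TZVP//B3LYP-D3(BJ)/def2-SVP, in electronic energy in the gas phase, raises the barrier, counted from the separated molecules, by 6.3 kcal/mol. Outside that comparison, ωB97M-V/def2-TZVP, which benchmarks usually find more accurate, gives this step a barrier of 18.7 kcal/mol and a reaction energy of -43.6 kcal/mol on the same geometries.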